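Let us open with the frontier orbitals of the two molecules in this step, `Clc1cccc([C:3]#[N+:4][O-:6])c1.C/[CH:8]=[CH:7]\C=O>>C[C@H:8]1[C:3](c2cccc(Cl)c2)=[N:4][O:6][C@H:7]1C=O`. Who is who? Partner A is `[O-:6][N+:4]#[C:3]c1cccc(Cl)c1`, which bears C3, N4 and O6, and partner B is `C/[CH:8]=[CH:7]\C=O`, which bears C7 and C8. Partner A has the HOMO of partner A at -6.7 eV at B3LYP-D3(BJ)/def2-SVP and the LUMO of partner A at -1.8 eV at B3LYP-D3(BJ)/def2-SVP. Partner B has the HOMO of partner B at -6.9 eV at B3LYP-D3(BJ)/def2-SVP and the LUMO of partner B at -1.9 eV at B3LYP-D3(BJ)/def2-SVP. Which pairing of orbitals lies closer? The gap from the HOMO of partner A to the LUMO of partner B at B3LYP-D3(BJ)/def2-SVP, 4.8 eV, is smaller than the gap from the HOMO of partner B to the LUMO of partner A at B3LYP-D3(BJ)/def2-SVP, 5.1 eV.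

As drawn, from left to right, this step is a 1,3-dipolar cycloaddition of a nitrile oxide to an alkene.

Now read the drawing with me. C3 carries a chlorinated benzene ring and is triple-bonded to N4, which holds a formal positive charge. O6, bonded to N4, holds the formal negative charge. In partner B, the double bond joins C8, which bears a methyl group, to C7, which bears the aldehyde group. What has to change? Two new bonds form, C3-C8 and O6-C7, so a ring of five atoms closes through C3, N4, O6, C7 and C8. C8-C7 drops to a single bond, and C3-N4 drops to a double bond. So you have some questions to put. How long are the new bonds at the transition state? How far has each come? Where does that point lie between reactants and product?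

One word on terms: by bond order is meant the Wiberg bond order in the IAO basis, by charge the IAO charge, at B3LYP-D3(BJ)/def2-SVP. The saddle point shows C3-C8 at 2.14 Å and O6-C7 at 2.38 Å at the transition state. Compare the finished ring, with C3-C8 at 1.52 Å at the product end of the path and O6-C7 at 1.44 Å. How far has each bond come? The calculation finds that C3-C8 stands at 35% of its change in bond order at the transition state, while O6-C7 stands at 20% of its change in bond order. Along the path O6-C7 lags behind C3-C8, and the step has a synchronicity of 0.73 at the transition state. And the bonds already present? At this point they show a bond order of 2.02 for C3-N4 at the transition state, a bond order of 1.53 for C8-C7 and a bond order of 1.44 for O6-N4. Now place the structure on the path: on average the two forming bonds stand at 28% of their change in bond order, and the saddle point is early. What about intermediates? The path has a single stage. Does charge pass from one partner to the other? The saddle point has a net charge of 0.01 e on partner A at the transition state and a net charge of -0.01 e on partner B at the transition state.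

How high is the climb? For the energies, unless the sentence names something else, read every energy as free energy (harmonic, 1 atm) at ωB97M-V/def2-TZVP on geometries from B3LYP-D3(BJ)/def2-SVP in the gas phase and every barrier as measured from the separated molecules. The calculation gives a barrier of 26.5 kcal/mol in free energy (harmonic, 1 atm) above the separated molecules at ωB97M-V/def2-TZVP//B3LYP-D3(BJ)/def2-SVP in the gas phase. And where does the step end? It closes with a reaction energy that comes to -29.9 kcal/mol in free energy (harmonic, 1 atm) between the separate, relaxed molecules of the two sides at ωB97M-V/def2-TZVP//B3LYP-D3(BJ)/def2-SVP in the gas phase.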